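`CC(=O)[N-:9]/[N+:1](C)=[N:6]/C(F)F.Br[C:7]#[CH:4]>>CC(=O)[N:9]1[N:1](C)[N:6](C(F)F)[C:7](Br)=[CH:4]1`

`CC(=O)[N-:9]/[N+:1](C)=[N:6]/C(F)F.FC(F)(F)[C:7]#[CH:4]>>CC(=O)[N:9]1[N:1](C)[N:6](C(F)F)[C:7](C(F)(F)F)=[CH:4]1`

One class holds both reactions shown: taken from left to right as drawn, either one is a 1,3-dipolar cycloaddition of an azimine to an alkyne.

The bromo member and the trifluoromethyl member differ in one group, the one on C7: a bromine atom in the bromo member, and a trifluoromethyl group, attached through its carbon, in the trifluoromethyl member. On the left-hand side of each reaction stand two separate molecules. One is the azimine, an open chain of three nitrogen atoms, N9, N1 and N6: N9 carries the acetyl group and a formal negative charge, N1 carries a methyl group and a formal positive charge, and N6, joined to N1 by a double bond, carries the difluoromethyl group. The other is the alkyne, with a triple bond between C7 and C4 and a hydrogen on C4. On the right-hand side stands one neutral molecule, built on a five-membered ring of N9, N1, N6, C7 and C4. Two bonds are new there: N6-C7 and N9-C4. N6-N1 drops to a single bond, and C7-C4 drops to a double bond. The changed group sits directly on an atom whose bonds change: on the left-hand side on C7 of the triple bond, on the right-hand side on C7 of the ring, where C7 holds the new N6-C7 bond and the double bond to C4.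

At neither level is a structure relaxed again: reactants and products stand as optimised at B3LYP-D3(BJ)/def2-SVP; gas phase and electronic energy are common to the four reaction energies; reaction energies are ranked with their signs, the more negative being the lower, and not ranked at 1.0 kcal/mol or less apart; both reaction energies are defined alike: the difference between the separate, relaxed molecules of the two sides, with the left-hand side subtracted.

At B3LYP-D3(BJ)/def2-SVP the bromo member shows a reaction energy of -74.1 kcal/mol, the trifluoromethyl member one of -76.4 kcal/mol: the trifluoromethyl member is lower in reaction energy by 2.3 kcal/mol.

The bromo member has a reaction energy of -73.9 kcal/mol at ωB97M-V/def2-TZVP, the trifluoromethyl member one of -75.2 kcal/mol; the two differ by 1.3 kcal/mol, with the trifluoromethyl member the lower.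

Run the trifluoromethyl member's reaction forwards and the bromo member's backwards, on paper: the energy of that exchange is the trifluoromethyl member's reaction energy less the bromo member's.

As the level changes, the bromo member's reaction energy shifts by +0.2 kcal/mol, the trifluoromethyl member's by +1.2 kcal/mol; the difference was -2.3 kcal/mol and becomes -1.3 kcal/mol: a change of 1.0 kcal/mol.

For 570 pairs from 377 reactions of the class, this change of level shifts a reaction energy by 1.6 kcal/mol and the difference within a pair by 1.1 kcal/mol, median sizes; in eight pairs out of ten the difference changes by at most 2.0 kcal/mol; a lower member is named at B3LYP-D3(BJ)/def2-SVP in 447 pairs; at ωB97M-V/def2-TZVP that member stays lower in 417, gives way in 1, and the call is too close in 29; that count includes this pair.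

Given a further pair from this class, take the difference at ωB97M-V/def2-TZVP to be its value at B3LYP-D3(BJ)/def2-SVP: within 2.0 kcal/mol of that value eight times out of ten; of the 447 ranked pairs the ranking survives in 417; the 1.1 kcal/mol of a difference compares with 1.6 kcal/mol for a reaction energy on its own: larger, though not double; whether either level is right in itself, these counts do not say.

This pair: a change of 1.0 kcal/mol in the difference, within the 2.0 kcal/mol that covers eight pairs in ten; at B3LYP-D3(BJ)/def2-SVP as at ωB97M-V/def2-TZVP, the lower reaction energy belongs to the trifluoromethyl member.

How often such an estimate holds was counted on some computed cases of the class; for further cases it may hold less often.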